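`CCC[CH2:5][OH:3].CCOC[CH:1]=[O:2]`

The case discussed here involves two small molecules, and the groups around their reacting atoms can be read straight from the drawing. In the alcohol, C5 carries a propyl chain, the hydroxyl oxygen O3 and the hydrogen H5, while O3 carries H3. In the aldehyde, C1 is double-bonded to O2 and joined to a methylene group that bears an ethoxy group. The reaction as drawn is `CCC[CH2:5][OH:3].CCOC[CH:1]=[O:2]>>CCC[CH:5]=[O:3].CCOC[CH2:1][OH:2]`.

As drawn, from left to right, this step is an uncatalysed transfer of two hydrogens from an alcohol to a carbonyl group.

Four bonds are drawn as changing their status: H5-C5 and O3-H3 break, and H5-C1 and H3-O2 form. In the drawn products, C5-O3 rises to a double bond and C1-O2 drops to a single bond.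

From these structures, a forecaster could reason without any numbers. The forecaster pictured both transfers in one cyclic arrangement of C5, O3, H3, O2, C1 and H5, and it expected one continuous rise and fall with no intermediate. The forecaster reasoned that the exchange would swap one alcohol and aldehyde for another alcohol and aldehyde, so the transition state should sit midway between the two ends. The forecaster argued that the barrier should stand well above that of a catalysed version since no metal or acid would organise the cycle. It also expected a hydride to have to leave a saturated carbon while a proton moved between two neutral oxygens. The forecaster thought that the contact between H3 and O2 would already be in place in the complex, so H3-O2 should begin to change ahead of O3-H3.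

The discussion now turns to the calculation. What follows is electronic energy at B3LYP-D3(BJ)/def2-SVP in the gas phase, with each barrier counted from the complex of the two partners, wherever nothing else is named. Charges are IAO charges and bond orders are Wiberg bond orders in the IAO basis.

Attention goes to H5-C1 and H3-O2: at 3% of the stretch of the path in which the bonds change, the electronic energy at B3LYP-D3(BJ)/def2-SVP in the gas phase is 8.3 kcal/mol above the complex of the two partners, with H5-C1 at 1.88 Å (bond order 0.06), H3-O2 at 1.69 Å (0.09), H5-C5 at 1.11 Å (0.88), O3-H3 at 0.98 Å (0.78).

Where does the transition state lie? 53% of the stretch of the path in which the bonds change lies before the transition state.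

At the saddle point, the bonds to read are H5-C5 and O3-H3: at 53% of the stretch of the path in which the bonds change, the electronic energy at B3LYP-D3(BJ)/def2-SVP in the gas phase is 26.1 kcal/mol above the complex of the two partners, with H5-C1 at 1.33 Å (bond order 0.47), H3-O2 at 1.21 Å (0.42), H5-C5 at 1.35 Å (0.45), O3-H3 at 1.18 Å (0.45).

At 53% of that stretch the path is not yet at its end: the energy there lies 29.3 kcal/mol above the minimum at the product end of the path.

The calculation gives a reaction energy of -3.2 kcal/mol in electronic energy between the minima at the two ends of the path at B3LYP-D3(BJ)/def2-SVP in the gas phase.

How high is the climb to the saddle point? One answer is a barrier of 31.8 kcal/mol in electronic energy above the complex of the two partners at ωB97M-V/def2-TZVP//B3LYP-D3(BJ)/def2-SVP in the gas phase. Beside it stands a barrier of 26.1 kcal/mol in electronic energy above the complex of the two partners at B3LYP-D3(BJ)/def2-SVP in the gas phase. The blind forecast of 38.0 kcal/mol for the barrier in electronic energy above the complex of the two partners at B3LYP-D3(BJ)/def2-SVP in the gas phase turned out 11.9 kcal/mol too high.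

How far has each of the four bonds come at the transition state? H5-C1, H3-O2, H5-C5 and O3-H3 are about equally far along at the transition state. The blind forecast that the transition state would be central holds: the four forming and breaking bonds have made 50% of their change in bond order at the transition state, on average: by that measure (under 40% early, over 60% late) it is central; where it lies on the way, in per cent of the stretch, is another measure.

On the sequence of the two bonds to H3, the blind forecast that H3-O2 would change before O3-H3 along the path stays open: the calculation does not settle it. The forecast that the path would run in one stage holds: along the path the bonds change in one stage.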